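The forecaster had the two drawn molecules, the list of bonds that change, and the shape of the saddle point: a ring of six reacting atoms, exo, s-cis. It had no energy, no length and no bond order from any calculation. The reaction is `Br/[CH:4]=[CH:7]/[CH:2]=[CH2:3].NC(=O)[CH:1]=[CH2:6]>>NC(=O)[C@@H:1]1[C@@H:4](Br)[CH:7]=[CH:2][CH2:3][CH2:6]1`. To fix the names, partner A is `[CH2:3]=[CH:2]/[CH:7]=[CH:4]/Br`, which bears C2, C3, C4 and C7, and partner B is `[CH2:6]=[CH:1]C(N)=O`, which bears C1 and C6. Read off the drawing, C3-C6 forms and C4-C1 forms, and a six-membered ring results. C4 carries the bromine and C1 carries the amide group. C3 and C6 are both plain methylene ends.

The forecaster reasoned that this difference between the two ends should shape the geometry. It expected the contact between the two methylene ends to be the tighter of the two. It expected the contact between the bromine-bearing carbon and the amide-bearing carbon to stay clearly longer. The forecaster argued that the two substituents would push each other apart, and that the amide group would polarise its alkene toward the methylene end. On the barrier, the forecaster thought the amide group should help somewhat. It thought the bromine would cost only a small amount, and that the exo arrangement would add a small penalty. For the position of the saddle point, the forecaster judged that the new bonds would still be long and the four-carbon unit only partly reshaped, and that the transition state should therefore be central.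

Now to the calculation, geometry before energy. At the methylene ends the optimised saddle point has a C3-C6 distance of 2.09 Å at the transition state. For this contact, the forecast of 2.15 Å for C3-C6 came out 0.06 Å too long, which counts as a hit. At the substituted ends the same structure shows a C4-C1 distance of 2.45 Å. The forecast of 2.45 Å for C4-C1 came out exactly right, which counts as a hit. For scale, once the ring has closed the path arrives at a C3-C6 distance of 1.53 Å at the product end of the path and a C4-C1 distance of 1.54 Å.

The next question is how high the climb is. A word on conventions is needed here: what follows is electronic energy at ωB97X-D/def2-SVP on geometries from B3LYP-D3(BJ)/def2-SVP in the gas phase wherever nothing else is named, with each barrier counted from the separated molecules. A synthetic chemist reading one computed barrier wants to know how it moves with the method, and the answer is available on one and the same geometry: the barrier in electronic energy above the separated molecules in the gas phase, always with the saddle point and the minima on both sides as optimised at B3LYP-D3(BJ)/def2-SVP, comes to 8.4 kcal/mol at B3LYP-D3(BJ)/def2-SVP, 18.5 kcal/mol at B3LYP/6-31G(d), 10.6 kcal/mol at M06-2X/6-31G(d), 16.5 kcal/mol at ωB97X-D/def2-TZVP and 12.9 kcal/mol at ωB97X-D/def2-SVP. On the height of the climb, the blind forecast of 17.5 kcal/mol for the barrier in electronic energy above the separated molecules at ωB97X-D/def2-SVP//B3LYP-D3(BJ)/def2-SVP in the gas phase came out 4.6 kcal/mol too high. The ring closure as a whole comes with a reaction energy in electronic energy between the separate, relaxed molecules of the two sides at ωB97X-D/def2-SVP//B3LYP-D3(BJ)/def2-SVP in the gas phase that comes to -55.1 kcal/mol.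

It is also worth asking where the cost of reaching the saddle point lies. Splitting the energy into bending each molecule and letting the bent molecules interact, the 18.1 kcal/mol of electronic energy to distort partner A, the 9.3 kcal/mol of electronic energy to distort partner B and the electronic interaction energy of -19.0 kcal/mol between them add up to the barrier of 8.4 kcal/mol in electronic energy above the separated molecules at B3LYP-D3(BJ)/def2-SVP in the gas phase.

What remains is how far along the saddle point sits. For the quantities used to answer that, charges are IAO charges and bond orders are Wiberg bond orders in the IAO basis, at B3LYP-D3(BJ)/def2-SVP. Counting each new bond against its value in the finished ring, C3-C6 has covered 43% of the way to its product bond order at the transition state, and C4-C1 has covered 27% of the way to its product bond order. Over the pair, on average the two forming bonds stand at 35% of their change in bond order. Electron flow between the two molecules is also on hand: partner A has given up 0.05 e of charge at the transition state. As to where on the path this structure lies, the blind forecast that the transition state would be central does not hold: this is an early transition state. On the same geometries the more reliable ωB97M-V/def2-TZVP gives this step a barrier of 15.5 kcal/mol and a reaction energy of -49.6 kcal/mol.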